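`Fc1cc(F)cc([C:6]#[N+:5][CH2-:1])c1.Fc1cc(F)cc([C:8]#[N:9])c1`

One group changes: the reactant with the cyano group carries a 3,5-difluorophenyl group on C8 in one member and a propyl group on C8 in the other. The other reactant, `[CH2-][N+]#Cc1cc(F)cc(F)c1`, stays the same in both. Drawn out with its labels, the 3,5-difluorophenyl member is `Fc1cc(F)cc([C:6]#[N+:5][CH2-:1])c1.Fc1cc(F)cc([C:8]#[N:9])c1>>Fc1cc(F)cc([C:6]2=[N:5][CH2:1][N:9]=[C:8]2c2cc(F)cc(F)c2)c1`, and the propyl member is `Fc1cc(F)cc([C:6]#[N+:5][CH2-:1])c1.CCC[C:8]#[N:9]>>CCC[C:8]1=[N:9][CH2:1][N:5]=[C:6]1c1cc(F)cc(F)c1`. A synthetic chemist reads both drawings the same way. C8 is the carbon of the cyano group, N9 is its nitrogen, and C1 is the methylene end of the other reactant. Two bonds form in this step, C6-C8 and C1-N9. The swapped group stands directly on C8, an atom that gains a bond.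

Three things are open. How high is the barrier in each member? What happens at the two new bonds at the transition state? Where does each step end?

Start with the barrier. Throughout, energies are given in electronic energy at ωB97M-V/def2-TZVP//B3LYP-D3(BJ)/def2-SVP in the gas phase and a barrier is counted from the separated molecules, unless something else is named. The swap on C8 shows up here: going from the 3,5-difluorophenyl member to the propyl member raises the barrier in electronic energy above the separated molecules at ωB97M-V/def2-TZVP//B3LYP-D3(BJ)/def2-SVP in the gas phase by 2.8 kcal/mol, from 5.8 kcal/mol to 8.6 kcal/mol.

Now the transition state of each member. For this comparison, bond orders are Wiberg bond orders in the IAO basis, at B3LYP-D3(BJ)/def2-SVP. The bond to look at is C6-C8, with the swapped group on one of its atoms, and then C1-N9, at the nitrogen of the same cyano group. Which of the two has come further in each member? The calculation answers for one member and then the other: at the transition state of the 3,5-difluorophenyl member, C6-C8 and C1-N9 are about equally far along, and C6-C8 and C1-N9 are about equally far along at the transition state of the propyl member. Setting the two structures next to each other, the two members are about the same in the mean share of their change in bond order that the two forming bonds have made, the share of its change in bond order that C6-C8 has made, the share of its change in bond order that C1-N9 has made and the synchronicity, all at the transition state. Along the path, the transition state is early in both members.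

Then the end of the step. Each product holds a five-membered ring. In that ring C1 stands between N5 and N9, and C6 is joined to C8. C8-N9 and N5-C6, drawn triple in the reactants, are drawn double in the product. For the two products, the reaction energy in electronic energy between the separate, relaxed molecules of the two sides at ωB97M-V/def2-TZVP//B3LYP-D3(BJ)/def2-SVP in the gas phase for the 3,5-difluorophenyl member, -65.8 kcal/mol, is lower than that for the propyl member, -62.4 kcal/mol.

One further pair of barriers belongs beside these: the barrier in electronic energy above the separated molecules at B3LYP-D3(BJ)/def2-SVP in the gas phase for the propyl member, 5.9 kcal/mol, is higher than that for the 3,5-difluorophenyl member, 2.9 kcal/mol.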